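What is the barrier of this rearrangement, and what does that number stand for?

Start with the drawing: `C[N:6]([CH2:4][CH:1]=[CH2:9])[C:5](c1ccc(F)cc1)=[CH2:2]>>C/[N:6]=[C:5](/c1ccc(F)cc1)[CH2:2][CH2:9][CH:1]=[CH2:4]`. On the left, N6 carries a methyl group and two carbons: C4, the methylene end of an allyl group, and C5, which bears a para-fluorophenyl ring. C5 is double-bonded to the terminal methylene C2. In the allyl group, C4 is joined to C1, which is double-bonded to the terminal methylene C9.

The step drawn here, read from left to right, is a Claisen-type [3,3]-sigmatropic rearrangement of an allyl vinyl or allyl aryl ether, sulfide or amine.

Reading across the arrow, C2-C9 forms and N6-C4 breaks. C5-N6 rises to a double bond and C2-C5 drops to a single bond, while C4-C1 rises to a double bond and C1-C9 drops to a single bond. At the transition state the reacting atoms form a ring of six atoms, in a chair shape.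

What would one expect from the structures alone? The forecaster reasoned that the step would release energy because the new carbon-nitrogen double bond would be stronger than the old single bond. It thought the lost carbon-carbon pi bond would be roughly repaid by the new sigma bond. The forecaster reasoned that this neutral shift would be harder than a charged variant because the breaking carbon-nitrogen bond should be fairly strong. It expected the transition state to give up part of the conjugation linking nitrogen to the double bond and the aryl ring.

Now the height itself. Unless something else is named, an energy here is an electronic energy at ωB97M-V/def2-TZVP on geometries from B3LYP-D3(BJ)/def2-SVP in the gas phase and a barrier is counted from the reactant at its lowest located minimum. The calculation arrives at a 37.3 kcal/mol barrier at ωB97M-V/def2-TZVP//B3LYP-D3(BJ)/def2-SVP in the gas phase, in electronic energy, above the reactant at its lowest located minimum. The blind forecast of 29.0 kcal/mol for the barrier in electronic energy above the reactant at its lowest located minimum at ωB97M-V/def2-TZVP//B3LYP-D3(BJ)/def2-SVP in the gas phase proved 8.3 kcal/mol too low.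

That is one number for one saddle point. Now hold the geometries fixed and change the level. On the geometries optimised at B3LYP-D3(BJ)/def2-SVP, the saddle point's and those of the minima on both sides, the barrier in electronic energy above the reactant at its lowest located minimum in the gas phase comes to 32.9 kcal/mol at B3LYP-D3(BJ)/def2-SVP, 33.7 kcal/mol at B3LYP/6-31G(d), 39.1 kcal/mol at ωB97X-D/def2-SVP and 37.3 kcal/mol at ωB97M-V/def2-TZVP. Two of these values can be read against the level used for the geometries. From B3LYP-D3(BJ)/def2-SVP to B3LYP/6-31G(d)//B3LYP-D3(BJ)/def2-SVP the barrier, counted from the reactant at its lowest located minimum, moves by 0.8 kcal/mol: the two values count as about the same; both barriers are in electronic energy in the gas phase. Next, from B3LYP-D3(BJ)/def2-SVP to ωB97X-D/def2-SVP//B3LYP-D3(BJ)/def2-SVP the barrier, counted from the reactant at its lowest located minimum, rises by 6.2 kcal/mol; both barriers are in electronic energy in the gas phase.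

Last comes the place where the step leads. The step shows a -6.9 kcal/mol reaction energy at ωB97M-V/def2-TZVP//B3LYP-D3(BJ)/def2-SVP in the gas phase, in electronic energy, between the minima at the two ends of the path. The calculation also has a -6.8 kcal/mol reaction energy at B3LYP-D3(BJ)/def2-SVP in the gas phase, in electronic energy, between the minima at the two ends of the path. The step further carries a -6.6 kcal/mol reaction energy at ωB97M-V/def2-TZVP//B3LYP-D3(BJ)/def2-SVP in the gas phase, in electronic energy, between the reactant and the product, each at its lowest located minimum. The blind forecast of -15.0 kcal/mol for the reaction energy in electronic energy between the reactant and the product, each at its lowest located minimum at ωB97M-V/def2-TZVP//B3LYP-D3(BJ)/def2-SVP in the gas phase proved 8.4 kcal/mol too low.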